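`[C@@H]1(O)Cc2c(c(c(cc2O)O)[C@H]([C@H](Cc2c(O)cc([c:9]c2O)OC[CH:8]=[CH2:4])O)c2ccc(c(O)c2)O)O[C@H]1c1cc(c(cc1)O)O`

The bonds on our board are C8-C9 and C4-C8, and we read them off this reaction: `[C@@H]1(O)Cc2c(c(c(cc2O)O)[C@H]([C@H](Cc2c(O)cc([c:9]c2O)OC[CH:8]=[CH2:4])O)c2ccc(c(O)c2)O)O[C@H]1c1cc(c(cc1)O)O>>C1c2c(cc(c(c2O[C@H]([C@@H]1O)c1cc(c(cc1)O)O)[C@@H](c1cc(c(cc1)O)O)[C@@H](O)Cc1c([c:9]2[C@H:8]([CH2:4])COc2cc1O)O)O)O`. The step is an attack of an aryl radical on an allyl group that closes a five-membered ring. C8-C9 is the new bond, and C4-C8 becomes a single bond; nothing is drawn as breaking.

Let us look at the atoms around them. C9 is a carbon of a benzene ring, with an open valence and no hydrogen. One of its ring neighbours bears a hydroxy group, and the other bears the oxygen of the allyl group. C8 is the inner carbon of the allyl double bond, joined through a methylene group to that oxygen, and C4 is the terminal carbon. In the product C8 is a stereocentre in the new ring, and C4 is a methylene end carrying the radical.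

That leaves us with some questions. How far apart are C8 and C9 in the transition structure? How much has C4-C8 stretched there? What does the climb cost, and where does the step come out?

We begin the geometry with the reactant, which has a C4-C8 length of 1.32 Å at the path's reactant end. The transition state shows C8-C9 of length 2.36 Å at the saddle point, with C4-C8 at 1.34 Å in the transition structure. The product has C8-C9 of length 1.51 Å at the product end of the path, with C4-C8 at 1.48 Å in the path's last minimum.

Now we turn to the energies: the measure is gas-phase free energy (298 K and 1 atm, Grimme's treatment of low modes), from the reactant-side minimum. The neural network potential OrbMol v2 provided both geometries and energies. For the climb, the computation finds a barrier of 1.7 kcal/mol. For the step as a whole, we find a reaction energy that comes to -36.1 kcal/mol between the minima at either end. The path was followed from a single starting conformer. The potential aims to copy ωB97M-V with def2-TZVPD.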